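Student: How high is the barrier when these two molecules add to each other, and what does the saddle point look like?

Let us begin with what the forecaster could see. It had the two drawn structures, the product, the changing bonds, the method and the medium. It had no number from the calculation. To fix the names, partner A is `Cl[C:6]1=[CH:8]C[CH:7]=[CH:9]1`, which bears C6, C7, C8 and C9, and partner B is `[CH2:4]=[CH:1]C=O`, which bears C1 and C4. Partner A is a five-membered carbon ring with two double bonds and a chlorine atom on C6. Partner B is a short chain with an aldehyde group on C1 and a free methylene end at C4. In the product C8-C1 and C7-C4 are new bonds, so a bicyclic skeleton results. The reacting atoms form a ring of six at the transition state, and its shape is endo.

Now the reasoning from the structures. The forecaster reasoned that the aldehyde group would pull down the empty orbital of partner B and so speed the addition. The chlorine was thought to hamper partner A somewhat, but the forecaster judged that its place on an inner carbon should keep its effect on the ends small. The forecaster argued that the ring should keep the two ends of partner A close and ready, so the barrier was expected to be low. On the two new bonds, the forecaster expected an uneven pair. It reasoned that the unsubstituted end C4 would carry the greater orbital weight and should bind to C7 at the shorter distance. The bond between C8 and C1 was expected to trail at the longer distance. The forecaster thought that both distances would still stand well above a single bond, and that the double bonds of partner A would have rearranged only in part. From this, and from the energy that should be released on making two single bonds, the forecaster concluded something about the position of the saddle point along the path.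

Then the calculation, beginning with geometry. The optimised saddle point has a C8-C1 distance of 2.56 Å at the transition state. On this contact, the forecast of 2.50 Å for C8-C1 came out 0.06 Å too short, which counts as a hit. At the other end of the six-atom ring the structure shows a C7-C4 distance of 2.03 Å. The forecast of 2.12 Å for C7-C4 came out 0.09 Å too long, which counts as a hit.

To ask how far the bonds have come we need a definition: by bond order is meant the Wiberg bond order in the IAO basis, by charge the IAO charge, at B3LYP-D3(BJ)/def2-SVP. With that measure, C8-C1 stands at 23% of its change in bond order at the transition state, and C7-C4 stands at 48% of its change in bond order. Within partner A the inner bond carries a bond order of 1.35 for C6-C9, and its two neighbours carry a bond order of 1.47 for C8-C6 and a bond order of 1.38 for C9-C7. As for the place of the saddle point on the path, the blind forecast that the transition state would be early holds: the saddle point is early.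

Your question about the height comes last, and it needs a convention: unless something else is named, an energy here is an electronic energy at ωB97M-V/def2-TZVP on geometries from B3LYP-D3(BJ)/def2-SVP in the gas phase, and a barrier is counted from the separated molecules. The geometry level itself yields a barrier in electronic energy above the separated molecules at B3LYP-D3(BJ)/def2-SVP in the gas phase that comes to 7.0 kcal/mol. It can be taken apart, for the 15.6 kcal/mol of electronic energy to distort partner A, the 10.3 kcal/mol of electronic energy to distort partner B and the electronic interaction energy of -18.9 kcal/mol between them add up to the barrier of 7.0 kcal/mol in electronic energy above the separated molecules at B3LYP-D3(BJ)/def2-SVP in the gas phase. The climb you asked about is a barrier in electronic energy above the separated molecules at ωB97M-V/def2-TZVP//B3LYP-D3(BJ)/def2-SVP in the gas phase that comes to 13.4 kcal/mol. Regarding that height, the blind forecast of 13.5 kcal/mol for the barrier in electronic energy above the separated molecules at ωB97M-V/def2-TZVP//B3LYP-D3(BJ)/def2-SVP in the gas phase came out 0.1 kcal/mol too high, which counts as a hit.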